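How high is the barrier that this substituted piperazine must climb when its ring starts to fold? The molecule is drawn as `CC(C)([O:6][C:8](=O)[N:2]1[CH2:5][CH2:9][N:1](C(Nc2ccc(c(C(F)(F)F)c2)Cl)=O)[C@@H:7]([CH2:4]1)[c:3]1ccccc1)C`. Both geometries and energies were computed with OrbMol v2 (a neural network potential). The moving part is the ring itself, read in the order C5-C9-N1-C7-C4-N2. Every ring atom is a methylene carbon except the nitrogens N1 and N2 and the methine carbon C7. N2 bears a tert-butoxycarbonyl group, attached through C8, whose oxygen O6 leads to the tert-butyl end. N1 bears a urea carbonyl, and the far nitrogen of that urea holds a benzene ring with a chlorine and a trifluoromethyl group side by side. C7 lies between N1 and C4 and carries a phenyl ring through C3, which puts that ring directly beside the urea on N1. The step is a piperazine ring leaving its chair. The drawing leaves several matters open. Which chair does the ring occupy at the outset, with the phenyl ring placed how? What form does the ring take on arrival? Does N2 stay flat as the ring folds, and does the carbamate stay in line about C8-N2? How far apart in energy do the start and the end lie, and how tall is the crossing? The chair is the one in which C3 on C7 is equatorial. A chair stands at the start and a twist-boat at the end. The potential was fitted to ωB97M-V/def2-TZVPD. The angle sum at N2 reads 360° at the transition state, against about 360° in the chair and about 355° in the twist-boat. The departure from flat about C8-N2 measures about 0° at the saddle point. The scale is gas-phase electronic energy, from the starting form. The fold passes through a saddle point 5.9 kcal/mol above the start. The path began from a single starting conformer. The end minus the start comes to 0.9 kcal/mol, and the two count as level. Other ways out of this chair, and the other chair, were not computed.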